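Which bonds change in this step, and what barrier does the calculation give for it? The reaction as drawn is `CC(=O)[C:8]#[N+:4][O-:5].C[C:6]#[C:2]C#N>>CC(=O)[c:8]1[n:4][o:5][c:2](C#N)[c:6]1C`. As drawn, from left to right, this step is a 1,3-dipolar cycloaddition of a nitrile oxide to an alkyne.

An acetyl group sits on C8, the carbon end of the nitrile oxide `CC(=O)[C:8]#[N+:4][O-:5]`, with its carbonyl carbon bonded directly to C8. C8 carries a triple bond to N4. N4 bears the formal positive charge, and O5, singly bonded to N4, bears the formal negative charge. C8 and O5 are the two ends of the three-atom chain C8, N4, O5, and these ends are the atoms that react. The alkyne `C[C:6]#[C:2]C#N` carries two substituents: a methyl group on C6 and a cyano group on C2. Its triple bond C6-C2 is the one that reacts, while the triple bond of the cyano group stands unchanged on both sides of the arrow. No hydrogen sits on any of the reacting atoms.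

The labels pair the ends: C8 meets C6, the carbon with the methyl group, and O5 meets C2, the carbon with the cyano group. So two bonds form, C8-C6 and O5-C2. The bond C8-N4 is drawn triple in the nitrile oxide and C6-C2 is drawn triple in the alkyne; in the product each is a bond of the new ring. What is new in `CC(=O)[c:8]1[n:4][o:5][c:2](C#N)[c:6]1C` is a five-membered ring of C8, N4, O5, C2 and C6, in which C8 bears the acetyl group, C6 the methyl group and C2 the cyano group, while N4 and O5 carry no substituent and no formal charge.

Both barriers are electronic energies in the gas phase, counted from the separated molecules, on geometries from B3LYP-D3(BJ)/def2-SVP. +2.6 kcal/mol: by so much this step's barrier moves from B3LYP-D3(BJ)/def2-SVP, 10.4 kcal/mol, to B3LYP-D3(BJ)/def2-TZVP, 13.0 kcal/mol. Over 107 steps of the class, computed alike, that change has a median of +2.8 kcal/mol; its middle eight tenths run from +2.2 kcal/mol to +3.7 kcal/mol: this step lies inside that span. What to allow for on a next step of this class computed alike: 0.9 kcal/mol around the barrier at B3LYP-D3(BJ)/def2-SVP with the class's median added, as in eight of ten or more of these steps. For this step too the sum came within the allowance: 13.2 kcal/mol, 0.2 kcal/mol from its barrier at B3LYP-D3(BJ)/def2-TZVP.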